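Let us start with what is drawn on the board. The reactant is `Clc1cccc([C:7](/[CH:3]=[CH:1]\[CH:2]=[CH2:9])=[CH2:4])c1`, an open chain of six carbons running C9, C2, C1, C3, C7, C4. Both ends, C9 and C4, are methylene carbons. C7 bears the chlorophenyl ring, with the chlorine meta to the point of attachment. The middle double bond, C1-C3, is drawn cis, which puts the two arms of the chain on the same side of it. The product is `Clc1cccc([C:7]2=[CH:3][CH:1]=[CH:2][CH2:9][CH2:4]2)c1`, a six-membered ring carrying the same aryl group on C7.

Now the bonds. C9-C4 forms, and that closes the ring. C9-C2 drops to a single bond, C1-C3 drops to a single bond, and C7-C4 drops to a single bond. C2-C1 rises to a double bond, and C3-C7 rises to a double bond. Three double bonds go in, two come out, and one new single bond is made between the former ends.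

What would one expect from the structures alone? The forecaster reasoned that this is a thermal ring closure of a triene to a cyclohexadiene, and that the cis middle bond should let the two ends meet without any isomerisation. It reasoned that the aryl group is conjugated with the chain in the reactant, and that this conjugation would largely be kept in the product. The forecaster concluded that the aryl group should change the barrier only slightly, and it thought the remote meta chlorine would have small influence. The barrier was therefore expected close to that of the unsubstituted triene, perhaps somewhat under it. The forecaster judged that the release of energy would push the saddle point toward the reactant side, but that the rearrangement of the whole chain would make it central. The forecaster pictured one smooth passage over a single saddle point, and it expected no intermediate.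

Before we walk along the path we fix our conventions: barriers are counted from the minimum at the reactant end of the path; unless something else is named they are given in electronic energy, in the gas phase, at B3LYP-D3(BJ)/def2-SVP. On the bonding side, by bond order is meant the Wiberg bond order in the IAO basis, by charge the IAO charge.

We look at the two methylene ends near the start of the walk: at 2% of the stretch of the path in which the bonds change the electronic energy at B3LYP-D3(BJ)/def2-SVP in the gas phase is 6.7 kcal/mol above the minimum at the reactant end of the path, with C9-C4 at 2.83 Å (bond order 0.06). The next thing to ask is where the top lies, and the transition state lies at 50% of the stretch of the path in which the bonds change. For the climb itself the calculation gives a barrier in electronic energy above the minimum at the reactant end of the path at B3LYP-D3(BJ)/def2-SVP in the gas phase that comes to 18.6 kcal/mol. Beside it stands a barrier in electronic energy above the minimum at the reactant end of the path at ωB97M-V/def2-TZVP//B3LYP-D3(BJ)/def2-SVP in the gas phase that comes to 23.2 kcal/mol. On the height, the blind forecast of 28.0 kcal/mol for the barrier in electronic energy above the minimum at the reactant end of the path at B3LYP-D3(BJ)/def2-SVP in the gas phase was 9.4 kcal/mol too high.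

Then we go over to the product end and look at the same pair of carbons again: at 96% of the stretch of the path in which the bonds change the electronic energy at B3LYP-D3(BJ)/def2-SVP in the gas phase is 7.3 kcal/mol below the minimum at the reactant end of the path, with C9-C4 at 1.69 Å (bond order 0.95).

As for the place of the saddle point, the blind forecast that the transition state would be central holds: judged by how far the bond changes have come, the transition state is central. The forecast that the path would run in one stage holds: the path has a single stage.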